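`FC(F)(F)[C:6]([CH:4]=[CH2:9])=[CH2:1].C[N:3]=[O:8]>>C[N:3]1[CH2:1][C:6](C(F)(F)F)=[CH:4][CH2:9][O:8]1`

`Cl[C:6]([CH:4]=[CH2:9])=[CH2:1].C[N:3]=[O:8]>>C[N:3]1[CH2:1][C:6](Cl)=[CH:4][CH2:9][O:8]1`

The pair shown is made of two reactions of a single class: from left to right as drawn, a hetero-Diels-Alder reaction of a diene with a heterodienophile each time.

Same in both: the left-hand side holds nitrosomethane, with its methyl on N3 and a double bond N3-O8, plus a four-carbon diene, the chain C1, C6, C4, C9 with double bonds at C1-C6 and C4-C9. The right-hand side is one molecule, a six-membered ring running N3, C1, C6, C4, C9, O8, with O8 bonded back to N3. Two bonds form, the same two in both reactions: C1-N3 and C9-O8. Neither exists on the left. Nothing breaks outright. C1-C6 drops to a single bond, C4-C9 drops to a single bond, N3-O8 drops to a single bond, and C6-C4 rises to a double bond. The changed group is the one on C6: the trifluoromethyl member carries a trifluoromethyl group there, the chloro member a chlorine atom. On both sides of each reaction it sits on C6. C6 is itself an atom whose bonds change, at C1-C6 and C6-C4, and it is next to C1, the carbon that takes the new bond to N3. From C9, the other carbon that takes a new bond, the group stands further off, with C4 in between.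

Which member has the lower, that is the more negative, reaction energy is said only for differences above 1.0 kcal/mol; one definition serves both members: right-hand side less left-hand side, taken between the separate, relaxed molecules of the two sides; the structures of reactants and products were optimised once, in the gas phase, and both media use them; the reaction energies compared are electronic ones, from the single level B3LYP-D3(BJ)/def2-SVP.

The trifluoromethyl member has a reaction energy of -39.6 kcal/mol in the gas phase, the chloro member one of -36.8 kcal/mol; the two differ by 2.8 kcal/mol, with the trifluoromethyl member the lower.

The reaction energies in a conductor-like polarizable continuum model of acetonitrile are -37.9 kcal/mol (the trifluoromethyl member) and -35.1 kcal/mol (the chloro member); the difference comes to 2.8 kcal/mol, and the lower value belongs to the trifluoromethyl member.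

Subtracting the trifluoromethyl member's reaction energy from the chloro member's gives the energy of a formal exchange: the chloro member's reaction forwards, the trifluoromethyl member's backwards.

As the medium changes, the trifluoromethyl member's reaction energy shifts by +1.7 kcal/mol, the chloro member's by +1.7 kcal/mol: the difference stays at +2.8 kcal/mol, the same to the tenth.

The count for this class covers 479 pairs built from 470 reactions: 0.6 kcal/mol is the median size of a difference's change, 2.1 kcal/mol that of a reaction energy's shift; in eight pairs out of ten the change is 1.3 kcal/mol or less; ranking is possible in the gas phase for 337 pairs: in the conductor-like model of acetonitrile the ranking comes out the same in 318, opposite in 1, too close to call in 18; this pair was itself counted.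

On a further pair from this class, the difference in the gas phase is kept as the estimate in the conductor-like model of acetonitrile, with 1.3 kcal/mol either way covering eight cases out of ten; the ranking is kept in 318 of 337 ranked pairs; the 0.6 kcal/mol of a difference compares with 2.1 kcal/mol for a reaction energy on its own: at least double; the accuracy of the continuum model is not what these counts test.

In this pair the difference is the same to the tenth at both settings, within the rule's 1.3 kcal/mol; the trifluoromethyl member stays the lower member, in the gas phase and in the conductor-like model of acetonitrile.

How often such an estimate holds was counted on some computed cases of the class; for further cases it may hold less often.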